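In the diene `C=CC(=C)OC`, labelled `CO[C:1]([CH:9]=[CH2:4])=[CH2:8]`, a methoxy group sits on C1, one of the two inner carbons; C9 is the other inner carbon, and C4 and C8 are the methylene ends. In the partner `O=C1C=CC(=O)N1`, labelled `O=C1NC(=O)[CH:2]=[CH:5]1`, the alkene carbons C2 and C5 each carry a carbonyl group of the five-membered imide ring. The product `CO[C:1]1=[CH:9][CH2:4][C@H:5]2C(=O)NC(=O)[C@H:2]2[CH2:8]1` shows what has to happen. C4-C5 forms and C8-C2 forms. C4-C9 drops to a single bond, C1-C8 drops to a single bond and C5-C2 drops to a single bond, while C9-C1 rises to a double bond. The methoxy group therefore ends on the remaining alkene of the new carbocycle, which shares C2 and C5 with the imide ring. At the saddle point the reacting atoms form a ring of six atoms, and the approach is endo. The geometries of the saddle point and of the minima on both sides were optimised at B3LYP-D3(BJ)/def2-SVP; every other level enters as single points on those geometries. How high is the barrier, and how does the number differ between levels? As a convention, energies are given in electronic energy at B3LYP-D3(BJ)/def2-SVP in the gas phase, unless something else is named, and a barrier is counted from the separated molecules. The optimisation level itself yields a barrier in electronic energy above the separated molecules at B3LYP-D3(BJ)/def2-SVP in the gas phase that comes to 4.7 kcal/mol, and the product side lies at a reaction energy of -48.5 kcal/mol in electronic energy between the separate, relaxed molecules of the two sides at B3LYP-D3(BJ)/def2-SVP in the gas phase. The next level by name leaves a barrier in electronic energy above the separated molecules at B3LYP/6-31G(d)//B3LYP-D3(BJ)/def2-SVP in the gas phase that comes to 16.0 kcal/mol. Against the starting value, going from B3LYP-D3(BJ)/def2-SVP to B3LYP/6-31G(d)//B3LYP-D3(BJ)/def2-SVP, in electronic energy in the gas phase, raises the barrier, counted from the separated molecules, by 11.4 kcal/mol. The reaction is described there by a reaction energy of -40.0 kcal/mol in electronic energy between the separate, relaxed molecules of the two sides at B3LYP/6-31G(d)//B3LYP-D3(BJ)/def2-SVP in the gas phase. What does the second family of levels give? With its first basis set the calculation finds a barrier in electronic energy above the separated molecules at M06-2X/6-31G(d)//B3LYP-D3(BJ)/def2-SVP in the gas phase that comes to 7.8 kcal/mol. Here going from B3LYP-D3(BJ)/def2-SVP to M06-2X/6-31G(d)//B3LYP-D3(BJ)/def2-SVP, in electronic energy in the gas phase, raises the barrier, counted from the separated molecules, by 3.1 kcal/mol. With its second basis set the result is a barrier in electronic energy above the separated molecules at M06-2X/6-311+G(d,p)//B3LYP-D3(BJ)/def2-SVP in the gas phase that comes to 9.6 kcal/mol. In this case going from B3LYP-D3(BJ)/def2-SVP to M06-2X/6-311+G(d,p)//B3LYP-D3(BJ)/def2-SVP, in electronic energy in the gas phase, raises the barrier, counted from the separated molecules, by 4.9 kcal/mol. The third family comes next, again one basis set at a time. On the same geometries comes a barrier in electronic energy above the separated molecules at ωB97X-D/def2-SVP//B3LYP-D3(BJ)/def2-SVP in the gas phase that comes to 9.2 kcal/mol. For it, going from B3LYP-D3(BJ)/def2-SVP to ωB97X-D/def2-SVP//B3LYP-D3(BJ)/def2-SVP, in electronic energy in the gas phase, raises the barrier, counted from the separated molecules, by 4.5 kcal/mol. What remains, again on those geometries, is a barrier in electronic energy above the separated molecules at ωB97X-D/6-311+G(d,p)//B3LYP-D3(BJ)/def2-SVP in the gas phase that comes to 11.8 kcal/mol. For this level, going from B3LYP-D3(BJ)/def2-SVP to ωB97X-D/6-311+G(d,p)//B3LYP-D3(BJ)/def2-SVP, in electronic energy in the gas phase, raises the barrier, counted from the separated molecules, by 7.1 kcal/mol.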